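Which bonds have to be made and broken in `C=C1[C-:1](C)[C@@H:8](O)[N+:9]1=C>>C=C(/[C:1](C)=[CH:8]\O)[N:9]=C`, and is C8-N9 one of them?

This step is classed by the bonds that change in it: a carbon-nitrogen bond breaks and a carbon-carbon single bond becomes a double bond; the other members are steps that start from one molecule, taken from a public data set and computed anew, that share this pattern. For the class it counts which bonds change and which of them share an atom, nothing else in the molecule; no member has more than 10 non-hydrogen atoms.

Yes: C8-N9 breaks, and C1-C8 rises to a double bond, while no new sigma link appears between atoms that were apart. The reactant is drawn as a four-membered ring of one nitrogen and three carbons. C1 and N9 have no bond to each other: C8 links them on one side of the ring, and an unlabelled carbon links them on the other. C1 carries the formal negative charge and a methyl group. N9 carries the formal positive charge and a double bond to a methylene carbon outside the ring. C8 bears a hydroxy group and one hydrogen, and it is a stereocentre as drawn. The unlabelled ring carbon bears a methylene end through a double bond. The product is an open chain with no formal charges. What is new in it is the double bond between C1 and C8, which puts the hydroxy group on an alkene carbon, and a neutral N9 with two neighbours, the methylene carbon and the unlabelled carbon.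

Both barriers are electronic energies in the gas phase, counted from the minimum at the reactant end of the path, on geometries from B3LYP-D3(BJ)/def2-SVP. Between B3LYP-D3(BJ)/def2-SVP and ωB97M-V/def2-TZVP this step's barrier moves by +0.4 kcal/mol: from 10.8 kcal/mol to 11.2 kcal/mol. For that change the class's median is +2.2 kcal/mol over 87 steps computed alike; eight of ten lie between +0.6 kcal/mol and +4.3 kcal/mol; this step lies under the lower end of that span. The barrier at ωB97M-V/def2-TZVP of a next step computed alike is estimated by its barrier at B3LYP-D3(BJ)/def2-SVP with the class's median added, give or take 2.1 kcal/mol: eight of ten or more of the counted steps lay inside. Left as it stands, this step's 10.8 kcal/mol at B3LYP-D3(BJ)/def2-SVP lies 0.4 kcal/mol from its barrier at ωB97M-V/def2-TZVP; with the median added the sum reads 13.0 kcal/mol and misses by 1.8 kcal/mol: within the allowance; on this step the median added makes the miss larger, not smaller; the allowance is the longer of the span's two sides from the median, so a step beyond the end nearer the median can still lie within the allowance. The 87 steps counted include this step.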